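Which bonds change in the step `CCO/N=C1\CCN(c2c(F)cc3c(=O)c([C:9](=O)[O-:3])cn(C4CC4)c3c2F)C[C@]1(C)CNC.Fc1ccc([CH2:6][Br:5])cc1>>CCO/N=C1\CCN(c2c(F)cc3c(=O)c([C:9](=O)[O:3][CH2:6]c4ccc(F)cc4)cn(C4CC4)c3c2F)C[C@]1(C)CNC.[Br-:5]`, and what does the calculation find for it?

The bond O3-C6 forms and the bond C6-Br5 breaks. The step drawn here, read from left to right, is a displacement of halide from an alkyl halide by a carboxylate. The reactants are the substrate `CCO/N=C1\CCN(c2c(F)cc3c(=O)c([C:9](=O)[O-:3])cn(C4CC4)c3c2F)C[C@]1(C)CNC` and the fluorobenzyl bromide `Fc1ccc([CH2:6][Br:5])cc1`; the products are `CCO/N=C1\CCN(c2c(F)cc3c(=O)c([C:9](=O)[O:3][CH2:6]c4ccc(F)cc4)cn(C4CC4)c3c2F)C[C@]1(C)CNC` and `[Br-:5]`. In the substrate, O3 carries the formal negative charge and is bonded to C9, which also bears a second oxygen. In the fluorobenzyl bromide, C6 is a methylene carbon bonded to Br5 and to a benzene ring with a fluorine para to it. In the product, C6 bears O3 and Br5 stands alone as bromide.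

How long are these two bonds, and what angle do O3, C6 and Br5 make at the transition state? As drawn in the reactant and the product, the two bonds come out with a C6-Br5 distance of 1.98 Å at the reactant end of the path and an O3-C6 distance of 1.46 Å at the product end of the path. The transition state has lengths of 2.08 Å for O3-C6 and 2.44 Å for C6-Br5 at the transition state, with an angle O3-C6-Br5 of 167° at the transition state.

How far have the bonds changed there? For that question, by bond order is meant the Wiberg bond order from GFN2-xTB, by charge the GFN2-xTB charge, on the potential's geometries. The structure shows a bond order of 0.28 for O3-C6 at the transition state and a bond order of 0.51 for C6-Br5. O3 is bonded to C9 in the substrate and in the product. What does C9-O3 show at the saddle point? The calculation finds a bond order of 1.43 for C9-O3 at the transition state.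

Which partner gives electrons? In the optimised structure, the substrate has given up charge at the transition state, and the fluorobenzyl bromide has taken up charge at the transition state.

How high is the step? OrbMol v2 is a neural network potential trained on ωB97M-V/def2-TZVPD energies and forces; only one starting conformer was followed. For this step, unless something else is named, barriers are counted from the complex of the two partners and given in free energy (low modes after Grimme, 1 atm), in the gas phase, from OrbMol v2. The step has a barrier of 12.5 kcal/mol.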